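Study notes, one fork. The paths share their starting structures, `C[N-:9][N+:2]#[C:6]C(F)(F)F` and `C[Si](C)(C)O[CH:4]=[CH2:7]`, and they share the plan. Reading the labels: in the chain C6, N2, N9 the trifluoromethyl group is on C6 and the methyl group on N9, with the formal plus on N2 and the formal minus on N9. The other molecule has its double bond between C4, which carries the oxygen of the silyl ether, and C7, a bare methylene end. Each end of the chain has to bond to one carbon of that double bond, and then a ring of five atoms holds C6, N2, N9, C7 and C4. Two bonds form on either path. C4-C7 drops to a single bond, and the triple bond C6-N2 ends as a double bond, whichever way the molecules meet.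

What differs is which end meets which. Substituted carbon at carbon is drawn `C[N-:9][N+:2]#[C:6]C(F)(F)F.C[Si](C)(C)O[CH:4]=[CH2:7]>>C[Si](C)(C)O[C@H:4]1[C:6](C(F)(F)F)=[N:2][N:9](C)[CH2:7]1`. Here C6-C4 forms and N9-C7 forms. The product is `C[N:9]1[CH2:7][C@@H:4](O[Si](C)(C)C)[C:6](C(F)(F)F)=[N:2]1`, with the oxygen-bearing C4 bonded to C6 and with C7 between C4 and N9. Substituted carbon at nitrogen is drawn `C[N-:9][N+:2]#[C:6]C(F)(F)F.C[Si](C)(C)O[CH:4]=[CH2:7]>>C[Si](C)(C)O[C@@H:4]1[N:9](C)[N:2]=[C:6](C(F)(F)F)[CH2:7]1`. Here C6-C7 forms and N9-C4 forms. The product is `C[N:9]1[N:2]=[C:6](C(F)(F)F)[CH2:7][C@@H:4]1O[Si](C)(C)C`, with the oxygen-bearing C4 bonded to N9 and with C7 between C4 and C6.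

Open questions, then. How far have the new bonds come at each transition state? How evenly? How high is each barrier, and which orientation has the lower one? What do the products come to?

A convention for the bonds: by bond order is meant the Wiberg bond order in the IAO basis, at B3LYP-D3(BJ)/def2-SVP. The reacting atoms form a ring of five atoms at each transition state. Opening the geometry of one path, the optimised structure has C6-C4 at 2.25 Å and N9-C7 at 2.52 Å at the transition state of the substituted carbon at carbon path. Here the two forming bonds have made 24% of their change in bond order on average. The other saddle point has C6-C7 at 2.31 Å and N9-C4 at 2.78 Å at the transition state of the substituted carbon at nitrogen path, and the two forming bonds have made 16% of their change in bond order on average.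

Now the heights of the two saddle points. Unless the sentence names something else, read every energy as electronic energy at ωB97M-V/def2-TZVP on geometries from B3LYP-D3(BJ)/def2-SVP in the gas phase and every barrier as measured from the separated molecules. With that in place, from the substituted carbon at carbon path to the substituted carbon at nitrogen path the barrier in electronic energy above the separated molecules at ωB97M-V/def2-TZVP//B3LYP-D3(BJ)/def2-SVP in the gas phase goes down by 5.0 kcal/mol, from 10.3 kcal/mol to 5.3 kcal/mol. The substituted carbon at nitrogen path is favoured over the substituted carbon at carbon path, of the paths computed.

What sets the two saddle points apart? Start with how far the forming bonds have come on each path. The mean share of their change in bond order that the two forming bonds have made at the transition state of the substituted carbon at nitrogen path, 16%, is smaller than that at the transition state of the substituted carbon at carbon path, 24%. Where do the two stand along their paths? The transition state is early in both paths. How evenly do the two bonds form? The synchronicity at the transition state of the substituted carbon at nitrogen path, 0.59, is smaller than that at the transition state of the substituted carbon at carbon path, 0.89. Then the products, the two rings drawn above, each with its own arrangement of the same atoms. The reaction energy in electronic energy between the separate, relaxed molecules of the two sides at ωB97M-V/def2-TZVP//B3LYP-D3(BJ)/def2-SVP in the gas phase on the substituted carbon at carbon path, -70.8 kcal/mol, is higher than that on the substituted carbon at nitrogen path, -77.0 kcal/mol. One check for these notes: how far does the gap hang on the method used for the energies? The barrier in electronic energy above the separated molecules at B3LYP-D3(BJ)/def2-SVP in the gas phase on the substituted carbon at carbon path, 3.7 kcal/mol, is higher than that on the substituted carbon at nitrogen path, -2.1 kcal/mol.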